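Start with the substituents, straight from the drawing: `C[C:8]#[N+:4][CH2-:9].C[C:2](C1CCC1)=[CH2:7]>>C[C:8]1=[N:4][CH2:9][CH2:7][C@@:2]1(C)C1CCC1`. C8 carries a methyl group and is drawn with a triple bond to N4, which holds the formal positive charge. C9, on the other side of N4, is a bare methylene end with the formal negative charge. On the alkene, C2 carries a methyl group and a cyclobutyl ring, and C7 is a bare methylene end. Each end of the three-atom unit C8, N4, C9 meets one alkene carbon: C8-C2 forms and C9-C7 forms, while C2-C7 drops to a single bond and C8-N4 drops to a double bond. The drawn product has a five-membered ring of C8, N4, C9, C7 and C2, and C2 ends up with four carbon neighbours: the methyl group, the cyclobutyl ring, C7 and C8.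

The step drawn here, read from left to right, is a 1,3-dipolar cycloaddition of a nitrile ylide to an alkene.

The saddle point and the minima on both sides come from an optimisation at B3LYP-D3(BJ)/def2-SVP; every other level in these notes is a single point on those structures. Things to settle: How high is the barrier at that level? How much energy separates the two sides of the step? And how far does the barrier shift at each other level?

Unless the sentence names something else, read every energy as electronic energy at B3LYP-D3(BJ)/def2-SVP in the gas phase and every barrier as measured from the separated molecules. The calculation gives the step a barrier that comes to 5.1 kcal/mol in electronic energy above the separated molecules at B3LYP-D3(BJ)/def2-SVP in the gas phase. The step as a whole carries a reaction energy that comes to -69.6 kcal/mol in electronic energy between the separate, relaxed molecules of the two sides at B3LYP-D3(BJ)/def2-SVP in the gas phase.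

Now the other levels, one at a time, beginning with one that brings a different functional and a different basis set. Its single point yields a barrier that comes to 5.8 kcal/mol in electronic energy above the separated molecules at M06-2X/6-31G(d)//B3LYP-D3(BJ)/def2-SVP in the gas phase. For the two ends of the step, it has a reaction energy that comes to -80.1 kcal/mol in electronic energy between the separate, relaxed molecules of the two sides at M06-2X/6-31G(d)//B3LYP-D3(BJ)/def2-SVP in the gas phase. Going from B3LYP-D3(BJ)/def2-SVP to M06-2X/6-31G(d)//B3LYP-D3(BJ)/def2-SVP, in electronic energy in the gas phase, moves the barrier, counted from the separated molecules, by 0.7 kcal/mol: the two values count as about the same.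

Next comes one that keeps the basis set of the optimisation and swaps the functional. Here the saddle point sits at a barrier that comes to 7.2 kcal/mol in electronic energy above the separated molecules at ωB97X-D/def2-SVP//B3LYP-D3(BJ)/def2-SVP in the gas phase. The two ends of the step show a reaction energy that comes to -79.7 kcal/mol in electronic energy between the separate, relaxed molecules of the two sides at ωB97X-D/def2-SVP//B3LYP-D3(BJ)/def2-SVP in the gas phase. Going from B3LYP-D3(BJ)/def2-SVP to ωB97X-D/def2-SVP//B3LYP-D3(BJ)/def2-SVP, in electronic energy in the gas phase, raises the barrier, counted from the separated molecules, by 2.1 kcal/mol.

Last, that same functional on a different basis set. This single point yields a barrier that comes to 8.1 kcal/mol in electronic energy above the separated molecules at ωB97X-D/6-311+G(d,p)//B3LYP-D3(BJ)/def2-SVP in the gas phase. For the two ends of the step, it has a reaction energy that comes to -77.6 kcal/mol in electronic energy between the separate, relaxed molecules of the two sides at ωB97X-D/6-311+G(d,p)//B3LYP-D3(BJ)/def2-SVP in the gas phase. Going from B3LYP-D3(BJ)/def2-SVP to ωB97X-D/6-311+G(d,p)//B3LYP-D3(BJ)/def2-SVP, in electronic energy in the gas phase, raises the barrier, counted from the separated molecules, by 3.0 kcal/mol.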